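Question: for the addition of `N#C[C:1]#[N+:6][O-:2]` to `CC[C:7]#[C:4]C(=O)OC`, which gives `CC[c:7]1[o:2][n:6][c:1](C#N)[c:4]1C(=O)OC`, describe how the bonds change along the computed path, where the transition state lies, and how high the barrier is.

Two bonds have to be made, and none is broken outright. C1-C4 forms between the carbon of the nitrile oxide that carries the cyano group and the alkyne carbon that carries the methyl ester group. O2-C7 forms between the terminal oxygen, drawn with a negative formal charge, and the alkyne carbon that carries the ethyl group. N6, drawn with a positive formal charge, links C1 and O2 in the one partner, and C4 and C7 are joined in the other, so the two new bonds close a ring of five atoms: C1, N6, O2, C7 and C4. The product as drawn is an isoxazole with the cyano group, the ester group and the ethyl group on its three carbons. The reacting atoms form a ring of five atoms at the transition state as well.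

The drawing leaves three things open. Where on the path does the transition state lie? How high is it? Do the two new bonds change in one go or one after the other?

Two conventions are needed to follow the path. Throughout, by bond order is meant the Wiberg bond order in the IAO basis, by charge the IAO charge. For the energies, the level is B3LYP-D3(BJ)/def2-SVP in the gas phase and the energies are given in electronic energy, unless something else is named; a barrier is counted from the complex of the two partners.

Start at the reactant end and look at the two gaps that must close, the carbon-carbon one and the oxygen-carbon one. In the calculation, at 3% of the stretch of the path in which the bonds change the electronic energy at B3LYP-D3(BJ)/def2-SVP in the gas phase is 13.6 kcal/mol above the complex of the two partners, with C1-C4 at 2.50 Å (bond order 0.08), O2-C7 at 2.51 Å (0.07).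

The next thing to locate is the top of the profile. On this path the transition state comes at 21% of the stretch of the path in which the bonds change. As to its character, judged by how far the bond changes have come, the transition state is early. The climb to it comes out as a barrier of 16.8 kcal/mol in electronic energy above the complex of the two partners at B3LYP-D3(BJ)/def2-SVP in the gas phase. A single-point energy on the same geometries yields a barrier of 17.7 kcal/mol in electronic energy above the complex of the two partners at ωB97M-V/def2-TZVP//B3LYP-D3(BJ)/def2-SVP in the gas phase.

Beyond the top, the question is whether the ring closes at both ends in one go. For the overall form, the path has a single stage. For the sequence within it, along the path O2-C7 lags behind C1-C4. The midpoints of the two changes locate this on the path: C1-C4 is half changed at 43% of the stretch of the path in which the bonds change, and O2-C7 is half changed at 58% of that stretch.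

What remains is the product end, where the same two distances and bond orders are to be read again, now inside the closed ring. There the computed path shows that at 97% of the stretch of the path in which the bonds change the electronic energy at B3LYP-D3(BJ)/def2-SVP in the gas phase is 54.4 kcal/mol below the complex of the two partners, with C1-C4 at 1.47 Å (bond order 1.14), O2-C7 at 1.45 Å (1.06).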